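Start with the board and look at the groups around the reacting atoms: `CCC(=O)[N-:5][N+:2](C)=[CH2:7].OC[C:4]#[CH:3]>>CCC(=O)[N:5]1[N:2](C)[CH2:7][CH:3]=[C:4]1CO`. As drawn, from left to right, this step is a 1,3-dipolar cycloaddition of an azomethine imine to an alkyne. What do you see on the left? The first molecule, `[CH2:7]=[N+:2](C)[N-:5]C(=O)CC`, is an open chain with two formal charges. N5 carries the negative one and a propanoyl group, so a carbonyl carbon stands right beside that nitrogen. N2 carries the positive one and a methyl group, and a double bond joins it to C7, a methylene end with two hydrogens. The second molecule, `[CH:3]#[C:4]CO`, is an alkyne with a terminal hydrogen on C3 and a hydroxymethyl group on C4. Which bonds are new on the right? There are two: C7-C3 forms and N5-C4 forms. And which are gone? No bond breaks outright. C7-N2 drops to a single bond, and C3-C4 drops from a triple to a double bond. On the right you have one molecule, `CCC(=O)[N:5]1[C:4](CO)=[CH:3][CH2:7][N:2]1C`, with a five-membered ring of N5, N2, C7, C3 and C4. Both formal charges are gone from the drawing. Where does the hydroxymethyl group stand now? It stands on C4, an alkene carbon of the ring bonded to N5. The class is one in which two molecules become one; everything here is at B3LYP-D3(BJ)/def2-SVP in the gas phase, the geometries and harmonic frequencies too; both reaction energies are differences between the separate, relaxed molecules of the two sides, product side less reactant side; free energies are for ideal gases at 298.15 K, each species at 1 atm. In electronic energy the reaction energy is -72.3 kcal/mol, in free energy -52.5 kcal/mol: this step's correction comes to +19.8 kcal/mol. Two molecules end as one, so free motion has turned into vibration: the entropy term alone comes to +16.1 kcal/mol; the remaining +3.7 kcal/mol of the correction comes from zero-point energy and thermal enthalpy. Over 22,021 computed steps of every class in which two molecules become one (up to 28 non-hydrogen atoms), the median of the corrections is +18.1 kcal/mol and four in five fall between +16.1 kcal/mol and +19.7 kcal/mol; for a similar step of a class not counted here: add 18.1 kcal/mol to its electronic reaction energy; margin 2.0 kcal/mol. The margin is too narrow for some kinds of joining, though, whose correction is only about 15 kcal/mol. Within the class, over 137 counted steps, the correction has its median at +18.1 kcal/mol; +16.6 kcal/mol to +19.4 kcal/mol holds four of five; this step lies over that range. The class's rule gives a further step's reaction energy in free energy as its electronic reaction energy plus 18.1 kcal/mol, give or take 1.5 kcal/mol (how far that range reaches from its median); the margins told here describe the correction's spread, not the reaction energy's accuracy. Worked on this step, the rule by the count of molecules gives -54.2 kcal/mol; computed: -52.5 kcal/mol; 1.7 kcal/mol apart, inside the count's margin of 2.0 kcal/mol. Worked with the class's median, -72.3 kcal/mol plus 18.1 kcal/mol comes to -54.2 kcal/mol, 1.7 kcal/mol from the computed -52.5 kcal/mol, outside the class's margin of 1.5 kcal/mol; on this step neither rule is the closer. On the same geometries the more reliable ωB97M-V/def2-TZVP gives this step an electronic reaction energy of -69.2 kcal/mol.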